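`C/[N:7]=[N+:4](\C)[N-:1]C(=O)C(F)(F)F.CO/[CH:9]=[CH:5]/C>>CO[C@H:9]1[N:7](C)[N:4](C)[N:1](C(=O)C(F)(F)F)[C@@H:5]1C`

`C/[N:7]=[N+:4](\C)[N-:1]C(=O)C(F)(F)F.C/[CH:5]=[CH:9]/OC(F)(F)F>>C[N:7]1[N:4](C)[N:1](C(=O)C(F)(F)F)[C@@H:5](C)[C@@H:9]1OC(F)(F)F`

The two reactions shown share their class: either one, taken from left to right as drawn, is a 1,3-dipolar cycloaddition of an azimine to an alkene.

The single change: the group on C9 is a methoxy group in the methoxy member and a trifluoromethoxy group in the trifluoromethoxy member. Left-hand side of each reaction: two separate molecules. One is the azimine, the same in both members, a chain of N7, N4 and N1 with a methyl group on N7, a methyl group on N4 and a trifluoroacetyl group on N1. It has a formal plus on N4 and a formal minus on N1. The other is the alkene, C9 doubly bonded to C5, with a methyl group on C5 and the varied group on C9. Right-hand side: one molecule, built on a five-membered ring, with no formal charges. The ring atoms, in sequence, are C9, N7, N4, N1 and C5. The bond changes are the same in both members. New on the right-hand side: N7-C9 and N1-C5. N7-N4 drops to a single bond, and C9-C5 drops to a single bond. No pair of atoms bonded on the left is left unbonded on the right. The varied group is attached through its oxygen directly to C9, on both sides. C9 is itself an atom whose bonds change: an alkene carbon on the left, a ring carbon bonded to N7 and C5 on the right.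

Two reaction energies within 1.0 kcal/mol of each other are too close to call; otherwise the more negative one is named as the lower; the same structures, those optimised at B3LYP-D3(BJ)/def2-SVP, are used at both levels; right-hand side less left-hand side, taken between the separate, relaxed molecules of the two sides: that is either member's reaction energy; the reaction energies compared are electronic ones, for the gas phase.

At B3LYP-D3(BJ)/def2-SVP the reaction energy of the methoxy member is -45.6 kcal/mol and that of the trifluoromethoxy member -50.2 kcal/mol: a difference of 4.6 kcal/mol, and the trifluoromethoxy member lies lower.

At ωB97M-V/def2-TZVP the methoxy member shows a reaction energy of -46.9 kcal/mol, the trifluoromethoxy member one of -50.5 kcal/mol; the two differ by 3.6 kcal/mol, with the trifluoromethoxy member the lower.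

The trifluoromethoxy member's reaction energy less the methoxy member's equals the energy of an exchange on paper, in which the trifluoromethoxy member's reaction runs forwards and the methoxy member's backwards.

From B3LYP-D3(BJ)/def2-SVP to ωB97M-V/def2-TZVP, -1.3 kcal/mol is the shift of the methoxy member's reaction energy and -0.3 kcal/mol that of the trifluoromethoxy member's; the difference reads -4.6 kcal/mol at B3LYP-D3(BJ)/def2-SVP and -3.6 kcal/mol at ωB97M-V/def2-TZVP and so changes by 1.0 kcal/mol.

For this class the count runs over 300 pairs, which draw on 222 reactions: by size, reaction energies shift by 1.4 kcal/mol in the median and differences change by 0.8 kcal/mol; eight in ten differences change by no more than 1.4 kcal/mol; a lower member is named at B3LYP-D3(BJ)/def2-SVP in 235 pairs; at ωB97M-V/def2-TZVP that member stays lower in 214, gives way in none, and the call is too close in 21; this pair was itself counted for the class.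

If a pair is a new one of this class, no correction is applied: the difference at B3LYP-D3(BJ)/def2-SVP is taken over at ωB97M-V/def2-TZVP, and eight times out of ten that misses by 1.4 kcal/mol or less; the lower member stays the lower in 214 of 235 pairs that can be ranked; a difference changes by 0.8 kcal/mol in the median, a reaction energy on its own shifts by 1.4 kcal/mol: more, though not twice as much; whether either level is right in itself, these counts do not say.

Held against that rule, this pair's difference changes by 1.0 kcal/mol, within the rule's 1.4 kcal/mol; and the trifluoromethoxy member keeps the lower reaction energy from B3LYP-D3(BJ)/def2-SVP to ωB97M-V/def2-TZVP.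

How often such an estimate holds was counted on some computed cases of the class; for further cases it may hold less often.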